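`N/[N:1]=[N:8]\C[C:7](=O)[OH:9]`

Let us draw the ring in which everything happens: at the saddle point the reacting atoms N1, N8, C7 and O9 form a ring of four. Here is the starting molecule with its labels, `N/[N:1]=[N:8]\C[C:7](=O)[OH:9]`. N1 and N8 are the two nitrogens of the double bond; N1 carries an amino group, N8 carries a methylene group, and that methylene leads to the acid carbon C7, which bears the carbonyl oxygen and the hydroxyl oxygen O9.

Now the product, `N[N:1]([N:8]1C[C:7]1=O)[OH:9]`. We read off what must happen. C7-N8 forms, and with the methylene carbon already linking these two atoms, the product holds a three-membered ring of N8, the methylene carbon and C7. O9-N1 forms, so the hydroxyl group ends up on nitrogen. C7-O9 breaks, and the carbonyl oxygen stays on C7. N1-N8 drops to a single bond. The hydroxyl group is handed across from carbon to nitrogen while N8 takes its place on C7, all in the same step.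

What does such an exchange cost? And how much does the answer depend on the method we ask? Before any energy goes on the board we fix our convention: barriers are counted from the minimum at the reactant end of the path; unless something else is named they are given in electronic energy, in the gas phase, at B3LYP-D3(BJ)/def2-SVP. The saddle point and the minima on both sides were optimised there, and everything else is a single point on those structures.

We begin at the geometry's own level, where the calculation gives a 93.5 kcal/mol barrier in electronic energy above the minimum at the reactant end of the path at B3LYP-D3(BJ)/def2-SVP in the gas phase. For the far end of the path it gives a reaction energy of 74.1 kcal/mol in electronic energy between the minima at the two ends of the path at B3LYP-D3(BJ)/def2-SVP in the gas phase.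

What does the dispersion term contribute? With it removed, the calculation gives a 93.8 kcal/mol barrier in electronic energy above the minimum at the reactant end of the path at B3LYP/def2-SVP//B3LYP-D3(BJ)/def2-SVP in the gas phase. Written as a difference, at B3LYP-D3(BJ)/def2-SVP, in electronic energy, the D3(BJ) dispersion term moves the barrier, counted from the minimum at the reactant end of the path, by 0.3 kcal/mol, which counts as about the same. The reaction energy has its own entry here, and the calculation gives a reaction energy of 73.6 kcal/mol in electronic energy between the minima at the two ends of the path at B3LYP/def2-SVP//B3LYP-D3(BJ)/def2-SVP in the gas phase.

Next we change both functional and basis set. How far does the number move? The calculation gives a 99.9 kcal/mol barrier in electronic energy above the minimum at the reactant end of the path at M06-2X/def2-TZVP//B3LYP-D3(BJ)/def2-SVP in the gas phase. Against our starting point, going from B3LYP-D3(BJ)/def2-SVP to M06-2X/def2-TZVP//B3LYP-D3(BJ)/def2-SVP, in electronic energy in the gas phase, raises the barrier, counted from the minimum at the reactant end of the path, by 6.4 kcal/mol. For the two ends of the path the same method gives a reaction energy of 71.9 kcal/mol in electronic energy between the minima at the two ends of the path at M06-2X/def2-TZVP//B3LYP-D3(BJ)/def2-SVP in the gas phase.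

We keep that basis set and move on to the last functional on our board. Here the calculation gives a 97.0 kcal/mol barrier in electronic energy above the minimum at the reactant end of the path at ωB97M-V/def2-TZVP//B3LYP-D3(BJ)/def2-SVP in the gas phase, and for the two ends it gives a reaction energy of 72.5 kcal/mol in electronic energy between the minima at the two ends of the path at ωB97M-V/def2-TZVP//B3LYP-D3(BJ)/def2-SVP in the gas phase. As for the difference against the level of the geometry, going from B3LYP-D3(BJ)/def2-SVP to ωB97M-V/def2-TZVP//B3LYP-D3(BJ)/def2-SVP, in electronic energy in the gas phase, raises the barrier, counted from the minimum at the reactant end of the path, by 3.5 kcal/mol.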